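The bonds to be made and broken carry atom labels in this step: `[H]/N=[C:3]1/C[C:1]1(C)[NH:9]C.[NH:2]=[CH2:6]>>[H]/N=[C:3](/C/[C:1](C)=[N:9]/C)[CH2:6][NH2:2]`. Steps of two public data sets, computed anew, with the same pattern of forming, breaking and order-changing bonds between the same elements make up its class.

Which bonds are made, and which are broken? C6-C3 forms and N2-H9 forms. C3-C1 breaks and N9-H9 breaks. Two further bonds stay in place with a new order: C1-N9 rises to a double bond, and C6-N2 drops to a single bond.

Which molecules carry these atoms? One is `[H]/N=[C:3]1/C[C:1]1(C)[NH:9]C`, a three-membered carbon ring. C3 is a ring carbon with an exocyclic imine group, and the imine nitrogen bears one hydrogen. C1 is the ring carbon that bears a methyl group and a methylamino group. The nitrogen of that amino group is N9, and its hydrogen is H9. The third ring atom is an unlabelled methylene carbon, bonded to both C3 and C1. The other molecule is `[CH2:6]=[NH:2]`, methanimine, in which C6 is a methylene end and N2 bears one hydrogen.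

What do the reacting atoms form at the saddle point? There C3, C1, N9, H9, N2 and C6 form a ring of six atoms.

What is new in the product, `[H]/N=[C:3](\[CH2:6][NH2:2])C/[C:1](C)=[N:9]/C`? It is an open chain. C3 keeps its imine group and now bears an aminomethyl group, made of C6 and N2, with the former H9 as one of the two hydrogens on N2. The unlabelled methylene carbon links C3 to C1. C1 is now an imine carbon that bears its methyl group, and N9 bears a methyl group and no hydrogen.

Both barriers are electronic energies in the gas phase, counted from the separated molecules, on geometries from B3LYP-D3(BJ)/def2-SVP. This step's barrier reads 30.0 kcal/mol at M06-2X/def2-TZVP and 30.7 kcal/mol at ωB97M-V/def2-TZVP, a move by +0.7 kcal/mol. Its class, 88 steps computed alike, has a median of +1.9 kcal/mol for that change, with eight of ten from +0.4 kcal/mol to +2.6 kcal/mol: this step lies inside that span. For a next step of this class computed alike: add the class's median to the barrier at M06-2X/def2-TZVP and allow for 1.5 kcal/mol: in eight of ten or more of these steps the sum lay that near the barrier at ωB97M-V/def2-TZVP. For this step too the sum came within the allowance: 31.9 kcal/mol, 1.2 kcal/mol from its barrier at ωB97M-V/def2-TZVP; with nothing added the two barriers lie 0.7 kcal/mol apart; this step is one of the 88 steps counted.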